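`CC[C:5]#[C:1][CH2:4][O:8][S:3]CC(C)(C)C`

Take nothing on trust; start with what is drawn. An ethyl group sits on C5, one end of the triple bond C5-C1. The other end, C1, carries the methylene carbon C4. C4 is bonded to O8, O8 is bonded to S3, and S3 bears a neopentyl group. The labelled step: `CC[C:5]#[C:1][CH2:4][O:8][S:3]CC(C)(C)C>>CC[C:5](=[C:1]=[CH2:4])[S@@:3](CC(C)(C)C)=[O:8]`. The step drawn here, read from left to right, is a [2,3]-sigmatropic rearrangement of a propargylic sulfenate to an allenyl sulfoxide.

Which bonds does the drawing change? C5-S3 forms and C4-O8 breaks. C1-C4 rises to a double bond and O8-S3 rises to a double bond, while C5-C1 is triple on the left and double on the right. At the transition state the reacting atoms form a ring of five atoms.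

From these structures the forecaster reasoned that no charged or radical intermediate was needed, so it expected a single stage through one transition state. The forecaster reasoned that trading a weak carbon-oxygen bond for a sulfur-oxygen double bond and a carbon-sulfur bond would make the step strongly downhill, and that such a step should have an early transition state. The forecaster thought the carbon-oxygen bond at C4 was the weakest link, so the bond to break should change earlier than the bond to form. The forecaster thought that neither the ethyl group nor the neopentyl group would raise the barrier much, and it expected the step to be facile.

Now for the calculation. The level is B3LYP-D3(BJ)/def2-SVP in the gas phase and the energies are given in electronic energy, unless something else is named; a barrier is counted from the minimum at the reactant end of the path. By bond order is meant the Wiberg bond order in the IAO basis, by charge the IAO charge.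

Where do C5-S3 and C4-O8 stand near the start? At 2% of the stretch of the path in which the bonds change the electronic energy at B3LYP-D3(BJ)/def2-SVP in the gas phase is 10.6 kcal/mol above the minimum at the reactant end of the path, with C5-S3 at 2.86 Å (bond order 0.04), C4-O8 at 1.47 Å (0.89).

Where on the path does the transition state lie? The transition state comes at 46% of the stretch of the path in which the bonds change.

And what of C5-S3 and C4-O8 at that point? At 46% of the stretch of the path in which the bonds change the electronic energy at B3LYP-D3(BJ)/def2-SVP in the gas phase is 22.9 kcal/mol above the minimum at the reactant end of the path, with C5-S3 at 2.31 Å (bond order 0.39), C4-O8 at 1.97 Å (0.42).

On the position of that saddle point, the blind forecast that the transition state would be early does not hold: judged by how far the bond changes have come, the transition state is central.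

How high is the saddle point? The climb comes out as a barrier of 22.9 kcal/mol in electronic energy above the minimum at the reactant end of the path at B3LYP-D3(BJ)/def2-SVP in the gas phase. Beside it stands a barrier of 23.9 kcal/mol in electronic energy above the minimum at the reactant end of the path at ωB97M-V/def2-TZVP//B3LYP-D3(BJ)/def2-SVP in the gas phase. The blind forecast of 18.0 kcal/mol for the barrier in electronic energy above the minimum at the reactant end of the path at B3LYP-D3(BJ)/def2-SVP in the gas phase lies 4.9 kcal/mol under the calculated value.

Do C4-O8 and C5-S3 change one after the other? The blind forecast that C4-O8 would change before C5-S3 along the path has the numbers leaning in its favour: the bond orders put C4-O8 ahead, though the lead is not wide enough on every measure for a firm call.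

As for the shape of the path, the forecast that the path would run in one stage holds: along the path the bonds change in one stage.

And further on, where do C5-S3 and C4-O8 stand? At 73% of the stretch of the path in which the bonds change the electronic energy at B3LYP-D3(BJ)/def2-SVP in the gas phase is 17.7 kcal/mol above the minimum at the reactant end of the path, with C5-S3 at 2.02 Å (bond order 0.65), C4-O8 at 2.40 Å (0.13).

The point at 73% of that stretch is not the path's end: its energy stands 9.1 kcal/mol above the minimum at the product end of the path. The calculation gives a reaction energy in electronic energy between the minima at the two ends of the path at B3LYP-D3(BJ)/def2-SVP in the gas phase that comes to 8.6 kcal/mol. At this level, the blind forecast that the step would be strongly downhill does not hold. A basis as small as def2-SVP describes oxidised sulfur poorly. This step's reaction energy is better taken from ωB97M-V/def2-TZVP, which on the same geometries gives +0.1 kcal/mol.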